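`C[C:1]1=[C:9](c2ccco2)[CH2:4][CH:8]=[CH:3][CH2:11]1`

The bonds H4-H11, H4-C4 and C11-H11 are the ones to make and break in `C[C:1]1=[C:9](c2ccco2)[CH2:4][CH:8]=[CH:3][CH2:11]1>>C[c:1]1[c:9](-c2ccco2)[cH:4][cH:8][cH:3][cH:11]1.[H][H]`. As drawn, from left to right, this step is a loss of dihydrogen from a cyclohexa-1,4-diene to an arene.

What is the reactant? It is a six-membered carbon ring, running C1, C9, C4, C8, C3, C11, with double bonds at C9-C1 and C3-C8. C4 and C11 are its two methylene carbons. They stand opposite each other across the ring, with C9 and C1 on one side and C8 and C3 on the other.

What sits at the reacting atoms? C4 carries H4 and one further hydrogen, and C11 carries H11 and one further hydrogen. The ring neighbours carry the groups: C1, next to C11, bears a methyl group, and C9, next to C4, bears a furan ring joined through the carbon beside its oxygen.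

What is new in the products? H4 and H11 are joined in one molecule of dihydrogen, and the carbon ring is now a benzene ring, in which C4 and C11 each bear one hydrogen.

The geometries come from B3LYP-D3(BJ)/def2-SVP; the barriers, electronic energies in the gas phase, count from the reactant at its lowest located minimum. -2.2 kcal/mol: by so much this step's barrier moves from B3LYP/def2-SVP, 48.1 kcal/mol, to B3LYP-D3(BJ)/def2-SVP, 45.9 kcal/mol. Eight of ten of the 100 steps of its class computed alike show a move between -2.5 kcal/mol and -1.9 kcal/mol, with a median of -2.3 kcal/mol: this step lies inside that span. An estimate for a next step of the class computed alike: its barrier at B3LYP/def2-SVP and the class's median on top, 0.4 kcal/mol either way, for the barrier at B3LYP-D3(BJ)/def2-SVP; eight of ten or more of the counted steps bear that out. Left as it stands, this step's 48.1 kcal/mol at B3LYP/def2-SVP lies 2.2 kcal/mol from its barrier at B3LYP-D3(BJ)/def2-SVP; adding the median gives 45.8 kcal/mol and leaves 0.1 kcal/mol: within the allowance. This step is one of the 100 steps counted.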